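What has to happen to the bonds in `COc1ccc([C:7]2=[CH:5][CH:1]=[CH:8][C@@H:6]2[SiH3:3])cc1>>COc1ccc([C:7]2=[CH:6][C@@H:8]([SiH3:3])[CH:1]=[CH:5]2)cc1`, and how high is the barrier for it?

Si3-C8 has to be made and Si3-C6 has to be broken. The step drawn here, read from left to right, is a [1,5]-sigmatropic shift of a silyl group around a cyclopentadiene ring. The reactant `COc1ccc([C:7]2=[CH:5][CH:1]=[CH:8][C@@H:6]2[SiH3:3])cc1` holds a five-membered carbon ring, with C6, C7, C5, C1 and C8 in that order around it. C6 is the one saturated ring carbon: it carries one hydrogen and the silyl group, whose silicon is Si3. C7, its neighbour on one side, carries the aryl substituent, a benzene ring with a methoxy group para to the link, and has no hydrogen. C8, its neighbour on the other side, carries one hydrogen, and so do C5 and C1. The ring's two double bonds are drawn between C7 and C5 and between C1 and C8, with a single bond between C5 and C1. The silyl group therefore passes from C6 to the adjacent ring carbon that bears a hydrogen, C8. Four ring bonds change their order as well: C6-C7 rises to a double bond, C1-C5 rises to a double bond, C8-C1 drops to a single bond and C5-C7 drops to a single bond. In the product `COc1ccc([C:7]2=[CH:6][C@@H:8]([SiH3:3])[CH:1]=[CH:5]2)cc1` the new bond to silicon is Si3-C8: C8 now bears the silyl group and one hydrogen, and C6 bears one hydrogen and stands in the new double bond to C7. The stereocentre of the reactant is C6, and that of the product is C8. The aryl substituent and its methoxy group lie outside the bonds that change.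

Gas phase, electronic energies, barriers from the reactant at its lowest located minimum; the geometries come from B3LYP-D3(BJ)/def2-SVP. 15.0 kcal/mol at B3LYP-D3(BJ)/def2-SVP, 12.9 kcal/mol at ωB97M-V/def2-TZVP: this step's barrier moves by -2.1 kcal/mol between the two. For that change the class's median is -1.7 kcal/mol over 212 steps computed alike; eight of ten lie between -2.6 kcal/mol and -1.3 kcal/mol; this step lies inside that span. A next step of this class computed alike: its barrier at B3LYP-D3(BJ)/def2-SVP plus the class's median, give or take 0.9 kcal/mol, is what to expect at ωB97M-V/def2-TZVP: it held in eight of ten or more of these steps. Tried on this step: 13.3 kcal/mol expected, 12.9 kcal/mol found at ωB97M-V/def2-TZVP: off by 0.4 kcal/mol, inside the allowance.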